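Both reactants are five-membered rings that hold one sulfur atom bearing two oxygens. In `CC(=O)OC[C:8]1=[CH:6][C@H:7](C)[S:5](=O)(=O)[CH2:4]1` and `C[C@@H:7]1[CH:6]=[C:8](C2CC2)[CH2:4][S:5]1(=O)=O` the ring runs S5, C4, C8, C6, C7 and back to S5, a double bond joins C8 and C6, and a methyl group stands on C7. The two molecules differ in one group, the one on C8: acetoxymethyl in one member, cyclopropyl in the other.

Which bonds must change? Sulfur dioxide leaves, and C7-S5 and C4-S5 both break. C7-C6 rises to a double bond, C8-C4 rises to a double bond, and C6-C8 drops to a single bond, which opens the ring to a diene. C8 itself has no bond to sulfur. The varied group sits on this atom, right next to C4, one of the two carbons that lose sulfur.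

What should that group do to the barrier? The forecaster reasoned that the cyclopropyl ring would conjugate with the forming diene and donate into it at the transition state. It expected the acetoxymethyl group to offer no conjugation, and it thought that the ester oxygen would pull electron density from C8. The forecaster concluded that the cyclopropyl member would have the lower barrier. The forecaster reasoned that the gap should be small, since the group would sit one atom away from the breaking bonds.

Energies are given in electronic energy at ωB97M-V/def2-TZVP//B3LYP-D3(BJ)/def2-SVP in the gas phase, unless something else is named, and a barrier is counted from the reactant at its lowest located minimum. The blind forecast that the cyclopropyl member would have the lower barrier does not hold: the barrier in electronic energy above the reactant at its lowest located minimum at ωB97M-V/def2-TZVP//B3LYP-D3(BJ)/def2-SVP in the gas phase for the acetoxymethyl member, 30.7 kcal/mol, is lower than that for the cyclopropyl member, 32.8 kcal/mol. On the size of the gap, the blind forecast of 1.2 kcal/mol for the gap by which the cyclopropyl member would lie below the other, both barriers taken in electronic energy above the reactant at its lowest located minimum at ωB97M-V/def2-TZVP//B3LYP-D3(BJ)/def2-SVP in the gas phase, came out 3.3 kcal/mol too large. Going from the acetoxymethyl group to the cyclopropyl group on C8, the barrier in electronic energy above the reactant at its lowest located minimum at ωB97M-V/def2-TZVP//B3LYP-D3(BJ)/def2-SVP in the gas phase of the cyclopropyl member lies 2.1 kcal/mol above that of the acetoxymethyl member.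

What happens at the transition state? By bond order is meant the Wiberg bond order in the IAO basis, by charge the IAO charge, at B3LYP-D3(BJ)/def2-SVP. The transition state is central in both members.

C8 is bonded to C4, and the next bond to ask about is C4-S5. C4-S5 at the transition state of the cyclopropyl member, 2.13 Å, is shorter than that bond at the transition state of the acetoxymethyl member, 2.22 Å. The other bond to sulfur is C7-S5, on the side of the methyl group. C7-S5 at the transition state of the cyclopropyl member, 2.48 Å, is longer than that bond at the transition state of the acetoxymethyl member, 2.40 Å.

How do the two bonds stand within each member? C7-S5 at the transition state of the acetoxymethyl member, 2.40 Å, is longer than C4-S5, 2.22 Å, and C4-S5 at the transition state of the cyclopropyl member, 2.13 Å, is shorter than C7-S5, 2.48 Å. At the transition state of the cyclopropyl member, C4-S5 is less advanced than C7-S5.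

Which reacting atoms carry a different charge in the two members? The charge on C4 at the transition state of the acetoxymethyl member, -0.34 e, is more positive than that at the transition state of the cyclopropyl member, -0.37 e, and the two members are about the same in the charge on C7 and the charge on S5, all at the transition state.

Where does the step end? For the diene and sulfur dioxide on the product side, the reaction energy in electronic energy between the separate, relaxed molecules of the two sides at ωB97M-V/def2-TZVP//B3LYP-D3(BJ)/def2-SVP in the gas phase for the acetoxymethyl member, 17.7 kcal/mol, and that for the cyclopropyl member, 18.3 kcal/mol, are about the same.

Does the barrier go along with the C7-S5 distance at the transition state in this pair?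

In this pair the lower barrier in electronic energy above the reactant at its lowest located minimum at ωB97M-V/def2-TZVP//B3LYP-D3(BJ)/def2-SVP in the gas phase goes with the shorter C7-S5 distance at the transition state.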